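The drawing `COC(=O)[C:10]1=[CH:8][C@@H:5]2[C:6](=O)[O:9][C@H:4]1[CH:3]=[C:7]2C1CC1>>COC(=O)[c:10]1[cH:8][cH:5][c:7](C2CC2)[cH:3][cH:4]1.O=[C:6]=[O:9]` has a bridge of two atoms, the carbonyl carbon C6 and the ring oxygen O9, spanning C5 and C4. C5 holds C6 and stands next to C7, which bears the cyclopropyl group. C4 holds O9 and stands next to C10, which bears the methyl ester group. C5 and C4 each carry one hydrogen. C8-C10 and C7-C3 are drawn as double bonds, and these two bonds link C5 and C4 by two separate carbon paths.

C5-C6 breaks and C4-O9 breaks. The bridge leaves with its carbonyl oxygen as carbon dioxide, and what stays behind is a benzene ring with the ester group and the cyclopropyl group on opposite ring positions. As drawn, from left to right, this step is a retro-Diels-Alder loss of carbon dioxide from the bicyclic adduct of a 2-pyrone and an alkyne.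

How high is the barrier of this step? From which point is it counted? And what becomes of the number when the level of theory changes?

Unless something else is named, an energy here is an electronic energy at ωB97M-V/def2-TZVP on geometries from B3LYP-D3(BJ)/def2-SVP in the gas phase, and a barrier is counted from the reactant at its lowest located minimum. The climb to the saddle point comes out as a barrier in electronic energy above the reactant at its lowest located minimum at ωB97M-V/def2-TZVP//B3LYP-D3(BJ)/def2-SVP in the gas phase that comes to 17.7 kcal/mol.

Which starting points does this step offer? One molecule goes in, so the count begins on that molecule. The path has a minimum of its own at the reactant end, and this is a starting point in its own right. Counting from it yields a barrier in electronic energy above the minimum at the reactant end of the path at ωB97M-V/def2-TZVP//B3LYP-D3(BJ)/def2-SVP in the gas phase that comes to 17.2 kcal/mol.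

What do other levels give for the same saddle point on the same geometries? The barrier in electronic energy above the reactant at its lowest located minimum in the gas phase, always with the saddle point and the minima on both sides as optimised at B3LYP-D3(BJ)/def2-SVP, comes to 12.9 kcal/mol at B3LYP-D3(BJ)/def2-SVP, 12.6 kcal/mol at B3LYP/6-31G(d), 18.8 kcal/mol at M06-2X/6-31G(d) and 17.7 kcal/mol at ωB97M-V/def2-TZVP.

How does each new level compare with the one that supplied the geometries? Going from B3LYP-D3(BJ)/def2-SVP to B3LYP/6-31G(d)//B3LYP-D3(BJ)/def2-SVP, in electronic energy in the gas phase, moves the barrier, counted from the reactant at its lowest located minimum, by 0.3 kcal/mol, which counts as about the same. For the other hybrid functional, going from B3LYP-D3(BJ)/def2-SVP to M06-2X/6-31G(d)//B3LYP-D3(BJ)/def2-SVP, in electronic energy in the gas phase, raises the barrier, counted from the reactant at its lowest located minimum, by 5.9 kcal/mol.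

Where does the step lead? The step ends with a reaction energy in electronic energy between the minima at the two ends of the path at ωB97M-V/def2-TZVP//B3LYP-D3(BJ)/def2-SVP in the gas phase that comes to -46.2 kcal/mol. A second value is a reaction energy in electronic energy between the minima at the two ends of the path at B3LYP-D3(BJ)/def2-SVP in the gas phase that comes to -51.3 kcal/mol.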